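`C/[N+:5]([O-:3])=[CH:6]/c1ccc(F)cc1.C/[CH:9]=[CH:4]\C=O`

How far does the barrier of this step differ from one level of theory to another when the structures stay those of a single optimisation?

The bonds change in a ring of five atoms, O3, N5, C6, C9 and C4, at the saddle point of this reaction: `C/[N+:5]([O-:3])=[CH:6]/c1ccc(F)cc1.C/[CH:9]=[CH:4]\C=O>>C[N:5]1[O:3][C@H:4](C=O)[C@H:9](C)[C@@H:6]1c1ccc(F)cc1`. The step drawn here, read from left to right, is a 1,3-dipolar cycloaddition of a nitrone to an alkene.

N5 carries a methyl group and O3, and C6 carries the fluorophenyl ring. On the other partner, C9 bears a methyl group and C4 bears the formyl group. C6-C9 is a new bond and O3-C4 is a new bond, so a ring closes. C6-N5 drops to a single bond, and C9-C4 drops to a single bond. The saddle point taken here is exo, with the formyl group s-cis to the reacting C9-C4 double bond.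

The saddle point and the minima on both sides were optimised at B3LYP-D3(BJ)/def2-SVP, the geometry's own level. Every other level is a single point on those structures. Two of these other levels carry a different basis set, and the third carries a different functional. What does each of them do to the barrier, and how high is the barrier at each?

For the energies, unless something else is named, barriers are counted from the separated molecules and given in electronic energy, in the gas phase, at B3LYP-D3(BJ)/def2-SVP.

Take the two basis sets in turn, beginning with the double-zeta Pople set. Set against B3LYP-D3(BJ)/def2-SVP, B3LYP-D3(BJ)/6-31G(d)//B3LYP-D3(BJ)/def2-SVP moves the barrier, counted from the separated molecules, by 0.3 kcal/mol: the two values count as about the same; both barriers are in electronic energy in the gas phase. Next comes the triple-zeta set: set against B3LYP-D3(BJ)/def2-SVP, B3LYP-D3(BJ)/def2-TZVP//B3LYP-D3(BJ)/def2-SVP raises the barrier, counted from the separated molecules, by 6.0 kcal/mol; both barriers are in electronic energy in the gas phase. The change of functional comes last: set against B3LYP-D3(BJ)/def2-SVP, PBE0-D3(BJ)/def2-SVP//B3LYP-D3(BJ)/def2-SVP lowers the barrier, counted from the separated molecules, by 1.5 kcal/mol; both barriers are in electronic energy in the gas phase.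

How high does the saddle point stand in each case? One set of structures, the saddle point and the minima on both sides as optimised at B3LYP-D3(BJ)/def2-SVP, gives a barrier in electronic energy above the separated molecules in the gas phase of 10.6 kcal/mol at B3LYP-D3(BJ)/def2-SVP, 10.3 kcal/mol at B3LYP-D3(BJ)/6-31G(d), 16.6 kcal/mol at B3LYP-D3(BJ)/def2-TZVP and 9.1 kcal/mol at PBE0-D3(BJ)/def2-SVP.

The other end of the path is the product `C[C@H]1[C@@H](C=O)ON(C)[C@H]1c1ccc(F)cc1`, with both new bonds in place. What energy lies between the two sides of the step?

The geometry's own level gives a reaction energy of -21.0 kcal/mol in electronic energy between the separate, relaxed molecules of the two sides at B3LYP-D3(BJ)/def2-SVP in the gas phase. The same order of levels continues with a reaction energy of -22.5 kcal/mol in electronic energy between the separate, relaxed molecules of the two sides at B3LYP-D3(BJ)/6-31G(d)//B3LYP-D3(BJ)/def2-SVP in the gas phase. The triple-zeta single point brings a reaction energy of -15.1 kcal/mol in electronic energy between the separate, relaxed molecules of the two sides at B3LYP-D3(BJ)/def2-TZVP//B3LYP-D3(BJ)/def2-SVP in the gas phase. For the change of functional, the step has a reaction energy of -28.4 kcal/mol in electronic energy between the separate, relaxed molecules of the two sides at PBE0-D3(BJ)/def2-SVP//B3LYP-D3(BJ)/def2-SVP in the gas phase. Outside that comparison, ωB97M-V/def2-TZVP, which benchmarks usually find more accurate, gives this step a barrier of 15.4 kcal/mol and a reaction energy of -29.3 kcal/mol on the same geometries.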